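I start with what the forecaster could see. It had the two structures, the list of bonds that change, the shape of the saddle point and the method. It had no number from the calculation. I put myself in the same seat.

The reactant is `C[Si](C)(C)O[C:9]([O:7][CH2:3][CH:4]=[CH2:5])=[CH2:6]`. The product is `C[Si](C)(C)O[C:9](=[O:7])[CH2:6][CH2:5][CH:4]=[CH2:3]`. I trace the reacting atoms: C6, C9, O7, C3, C4, C5. That is a chain of six atoms. Join its two ends and a ring of six atoms results. The arrangement asked about is the boat.

Now the bonds. C6-C5 forms. O7-C3 breaks. C9-O7 rises to a double bond. C3-C4 rises to a double bond. C6-C9 drops to a single bond. C4-C5 drops to a single bond. The trimethylsilyloxy group stays on C9 throughout. Six bonds change, and nothing outside the ring is touched.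

What did the forecaster make of this? The forecaster reasoned that the silyloxy oxygen on C9 should feed the growing carbonyl group and steady positive charge at C9 as O7-C3 stretches. It expected the barrier to sit below that of a plain allyl vinyl ether for that reason. The forecaster thought that the unsubstituted allyl part would bring no further help. It expected the boat to cost extra against a chair, through eclipsing and poorer overlap, and it should therefore place the barrier above its chair estimate.

On geometry, the forecaster pictured an open six-membered ring. It expected the breaking bond to be stretched but still present. It expected the forming bond to be the longer of the two. The forecaster thought that breaking would run a touch ahead of making. It judged that both events would stand about midway, and it guessed a central transition state.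

That is the forecast. Now I go to the saddle point itself, geometry first.

The calculation gives lengths of 2.52 Å for C6-C5 and 1.88 Å for O7-C3 at the transition state. For scale, it gives O7-C3 measuring 1.42 Å at the reactant end of the path, and C6-C5 measuring 1.54 Å at the product end of the path. The saddle point carries a single imaginary frequency of 432i cm-1. I ask which stretch carries that motion: of the stretching of the two forming and breaking bonds in the imaginary mode, O7-C3 makes up 62%.

How far has each bond gone? A word on terms: by bond order is meant the Wiberg bond order in the IAO basis, by charge the IAO charge, at B3LYP-D3(BJ)/def2-SVP. The calculation finds C6-C5 with a bond order of 0.25 at the transition state and O7-C3 with a bond order of 0.47. In terms of progress, C6-C5 has made 25% of its change in bond order, and O7-C3 has made 50% of its change in bond order. The overall figure comes next: on average the two forming and breaking bonds stand at 37% of their change in bond order. On the sequence, along the path C6-C5 lags behind O7-C3. As for the profile, the path has a single stage.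

I check the charges at the ends of the breaking bond. On the oxygen the calculation gives a charge of -0.35 e on O7 at the reactant end of the path and a charge of -0.45 e on O7 at the transition state.

Now the energy. The convention: what follows is electronic energy at ωB97X-D/def2-TZVP on geometries from B3LYP-D3(BJ)/def2-SVP in the gas phase wherever nothing else is named, with each barrier counted from the minimum at the reactant end of the path. The calculation gives a barrier of 26.8 kcal/mol in electronic energy above the minimum at the reactant end of the path at ωB97X-D/def2-TZVP//B3LYP-D3(BJ)/def2-SVP in the gas phase. For the whole step it gives a reaction energy of -36.0 kcal/mol in electronic energy between the minima at the two ends of the path at ωB97X-D/def2-TZVP//B3LYP-D3(BJ)/def2-SVP in the gas phase.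

I take the guesses one by one. On the height of the climb, the blind forecast of 26.0 kcal/mol for the barrier in electronic energy above the minimum at the reactant end of the path at ωB97X-D/def2-TZVP//B3LYP-D3(BJ)/def2-SVP in the gas phase came out 0.8 kcal/mol too low, which counts as a hit. On the forming bond, the blind forecast of 2.30 Å for C6-C5 at the transition state came out 0.22 Å too short. On the breaking bond, the forecast of 1.97 Å for O7-C3 came out 0.09 Å too long, which counts as a hit. On the place of the saddle point along the path, the blind forecast that the transition state would be central does not hold: this is an early transition state.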